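In the first reactant, `CS/[CH:6]=[CH:7]/[C:9](C)=[CH2:1]`, a methylthio group sits on C6 and a methyl group on C9, while C1 is a methylene end and C7 carries one hydrogen. In the second, `N#C[C:2]#[CH:3]`, a cyano group sits on the alkyne carbon C2, and C3 bears a hydrogen. The chain ends C1 and C6 are the atoms that bond to the alkyne, and two pairings are open. On path 1, C1-C3 forms and C6-C2 forms, giving `CS[C@@H:6]1[CH:7]=[C:9](C)[CH2:1][CH:3]=[C:2]1C#N`, with the cyano group on the ring carbon next to the sulfur-bearing carbon. On path 2, C1-C2 forms and C6-C3 forms, giving `CS[C@H:6]1[CH:7]=[C:9](C)[CH2:1][C:2](C#N)=[CH:3]1`, with the cyano group on the ring carbon next to C1. On either path the reacting atoms form a ring of six atoms at the transition state. In both products C9-C7 rises to a double bond, C1-C9 and C7-C6 drop to single bonds, and C2-C3 drops from a triple to a double bond.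

The forecaster reasoned that the methylthio group on C6 would be a strong pi donor and would put the largest frontier orbital amplitude on the far terminus C1. It reasoned that the methyl group on C9 would push the same way, and that C1 would be the most nucleophilic carbon of the chain. The forecaster reasoned that the cyano group would leave C3 as the most electrophilic alkyne carbon. It reasoned that a charge-transfer-stabilised transition state should join these two carbons, and that path 2 would forgo much of that polar stabilisation. The forecaster expected that path 1 would have the lower barrier. The forecaster judged that reinforcing groups should make the gap clear, and that an alkyne partner should keep it from being very large.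

Unless something else is named, an energy here is an electronic energy at ωB97M-V/def2-TZVP on geometries from B3LYP-D3(BJ)/def2-SVP in the gas phase, and a barrier is counted from the separated molecules. The blind forecast that path 1 would have the lower barrier holds: the barrier in electronic energy above the separated molecules at ωB97M-V/def2-TZVP//B3LYP-D3(BJ)/def2-SVP in the gas phase on path 2, 18.5 kcal/mol, is higher than that on path 1, 16.7 kcal/mol. On the size of the separation, the blind forecast of 3.0 kcal/mol for the gap by which path 1 would lie below the other, both barriers taken in electronic energy above the separated molecules at ωB97M-V/def2-TZVP//B3LYP-D3(BJ)/def2-SVP in the gas phase, came out 1.2 kcal/mol too large, which counts as a hit. From the computed barriers, the barrier in electronic energy above the separated molecules at ωB97M-V/def2-TZVP//B3LYP-D3(BJ)/def2-SVP in the gas phase of path 2 lies 1.8 kcal/mol above that of path 1. With both heights in hand, path 1 is favoured over path 2, of the paths computed.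

What remains is the state of the bonds at each transition state. By bond order is meant the Wiberg bond order in the IAO basis, at B3LYP-D3(BJ)/def2-SVP. Take path 1: C1-C3 stands at 42% of its change in bond order at the transition state of path 1, and C6-C2 stands at 10% of its change in bond order. C1-C3 is further along than C6-C2 at the transition state of path 1. For this saddle point, the two forming bonds have made 26% of their change in bond order on average at the transition state of path 1. Turning to path 2, C1-C2 stands at 27% of its change in bond order at the transition state of path 2, and C6-C3 stands at 31% of its change in bond order. Over both new bonds, the two forming bonds have made 29% of their change in bond order on average. Set side by side, the mean share of their change in bond order that the two forming bonds have made at the transition state of path 1, 26%, and that at the transition state of path 2, 29%, are about the same. The balance between the two new bonds is a separate question: the synchronicity at the transition state of path 2, 0.92, is larger than that at the transition state of path 1, 0.39. As for the position of the saddle points along the path, the transition state is early in both paths. The products come next: the reaction energy in electronic energy between the separate, relaxed molecules of the two sides at ωB97M-V/def2-TZVP//B3LYP-D3(BJ)/def2-SVP in the gas phase on path 1, -68.5 kcal/mol, and that on path 2, -69.2 kcal/mol, are about the same. The geometry level gives its own pair of barriers: the barrier in electronic energy above the separated molecules at B3LYP-D3(BJ)/def2-SVP in the gas phase on path 1, 7.2 kcal/mol, is lower than that on path 2, 12.8 kcal/mol.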